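How high is the barrier for this addition, and how long is the new carbon-carbon bond at the saddle point?

Let us begin with what the forecaster could see: the drawn reaction, `c1(c(-c2cc(C(=O)c3c[cH:4][c:8](s3)[CH:1]C)ccc2)cccc1)C(O)=O.[CH2:9]=[CH:7]C#N>>c1c(-c2ccccc2C(O)=O)cccc1C(c1s[c:8]([C@H:1](C)[CH2:9][CH:7]C#N)[cH:4]c1)=O`, the bonds that change, and the question. It saw no number of the calculation.

In kind, the step is an addition of a carbon radical to an alkene that bears an acceptor group.

Read the drawing with care. C1 carries a methyl group and the unpaired electron, and it is bonded to C8 of a thiophene ring. C4 is the ring neighbour of C8. The other carbon next to sulfur carries a ketone group, and the far side of that ketone holds two linked benzene rings with a carboxylic acid. In the acrylonitrile, C9 is the unsubstituted end of the double bond and C7 bears the cyano group. C1-C9 forms, and in the product the radical centre is C7.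

The forecaster reasoned that the spin on C1 would spread through C8 and C4 over the ring and on to the ketone carbonyl. It thought that the radical should give up this stabilization on addition. The forecaster expected acrylonitrile to be a good partner for a nucleophilic radical, because attack at C9 would give a cyano-stabilized radical on C7. It also reasoned that the acyl group would weaken this polar help. The forecaster expected only moderate exothermicity, since a sigma bond would be gained at the cost of a pi bond and the delocalization at C1.

The forecaster expected the two partners to be bound to each other by contacts with the ring system and the polar groups. It reasoned that some of this binding would be lost at the transition state and that the barrier should grow by that loss. The forecaster judged that the transition state should be somewhat less early than for a reactive alkyl radical and should remain reactant-like.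

Now the energies: barriers start from the partners' complex, as gas-phase electronic energy. Both geometries and energies were taken from OrbMol v2, which is a neural network potential.

The addition of C1 to C9 comes with a 10.4 kcal/mol barrier. The blind guess of 12.0 kcal/mol for the barrier turned out 1.6 kcal/mol too high. For the step as a whole, the calculation gives a reaction energy of -13.8 kcal/mol between the path's two minima. The barrier is counted from a single conformer and arrangement of the partners, and a lower one may exist.

Next come the bonds around the reacting centres. The two partners show C9-C7 measuring 1.33 Å at the start of the path, C1-C8 at 1.37 Å in the path's first minimum and C8-C4 at 1.42 Å at the path's start. On the other side stand C9-C7 at 1.49 Å at the product end of the path, C1-C8 at 1.50 Å at the path's end and C8-C4 at 1.37 Å at the path's end. The saddle point between them has C9-C7 measuring 1.37 Å at the saddle, C1-C8 at 1.42 Å at the transition state and C8-C4 at 1.39 Å in the transition structure.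

For the new bond itself, the optimised structures have C1-C9 measuring 1.55 Å at the path's end and C1-C9 at 2.16 Å at the transition state. The forecast of 2.27 Å for C1-C9 ended up 0.11 Å too long. The potential was built to copy ωB97M-V/def2-TZVPD.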